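On seeing the structures, the forecaster thought of a loss of dihydrogen across a carbon-oxygen bond, done by one molecule on its own. The starting material is `CC(=O)N(N)[CH:1](N)[OH:4]`. C1 carries the hydroxyl group, a free amino group, the nitrogen of the acetylated hydrazine unit, and the hydrogen H1. The products are `CC(=O)N(N)[C:1](N)=[O:4]` and `[H][H]`. To get there, C1-H1 breaks, O4-H4 breaks, H4-H1 forms, and C1-O4 rises to a double bond. The reacting atoms C1, O4, H4 and H1 have to close up into a ring of four atoms on the way.

The forecaster pictured H1 leaving carbon like a hydride and H4 leaving oxygen like a proton. It reasoned that two strong single bonds would have to give way in a tight cyclic arrangement where the departing hydrogens should overlap poorly. A very costly step was therefore expected. The forecaster argued that the lone pairs of the two nitrogen atoms on C1 would push electron density toward that carbon, so that H1 should become easier to hand over. It thought that the same two nitrogens would also stabilise the carbonyl group as it develops. The acetyl group was thought to be a bystander. The forecaster concluded that the cost should come out below that of a plain alcohol and should still be very high.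

As for the geometry, the forecaster expected a product-like arrangement. The new bond between the two hydrogens was expected to be almost complete and somewhat stretched against free dihydrogen. The bond from oxygen to H4 was expected to be clearly stretched. The forecaster inferred that the transition state would lie late on the path, since the new bond should be close to done and both old bonds should be substantially broken.

Now to the optimised structures, starting with the two hydrogens that have to find each other. The end point of this bond is an H4-H1 distance of 0.76 Å at the product end of the path. At the saddle point the calculation finds an H4-H1 distance of 1.28 Å at the transition state. The forecast of 1.02 Å for H4-H1 came out 0.26 Å too short.

The hydroxyl bond comes next. It starts from an O4-H4 distance of 0.96 Å at the reactant end of the path, and the top of the path has an O4-H4 distance of 1.09 Å at the transition state. On this length, the forecast of 1.26 Å for O4-H4 came out 0.17 Å too long.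

The third bond is the one from carbon to H1. The computed geometries show a C1-H1 distance of 1.12 Å at the reactant end of the path and a C1-H1 distance of 1.93 Å at the transition state.

Lengths are one way to look at a bond; bond orders are another. A word on definitions: the charges are IAO charges and the bond orders are of Wiberg's kind, in the IAO basis, at B3LYP-D3(BJ)/def2-SVP. For the bond from carbon, C1-H1 has made 77% of its change in bond order at the transition state. For the hydroxyl bond, O4-H4 has made 41% of its change in bond order, and for the new bond, H4-H1 has made 28% of its change in bond order. The sequence of the carbon-hydrogen bond and the new bond is given too: along the path H4-H1 lags behind C1-H1. The carbon-oxygen bond shows a bond order of 1.11 for C1-O4 at the transition state. H1 itself carries 0.07 e on H1 at the reactant end of the path and -0.47 e on H1 at the transition state. The motion across the top has a single imaginary frequency of 1737i cm-1, and of the stretching of the three forming and breaking bonds in the imaginary mode, H4-H1 makes up 63%.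

Where on the path does the saddle point then stand? On average the three forming and breaking bonds stand at 49% of their change in bond order at the transition state. The blind forecast that the transition state would be late does not hold: this is a central transition state.

What remains is the height of the climb. The convention for energies is this: unless something else is named, an energy here is an electronic energy at ωB97M-V/def2-TZVP on geometries from B3LYP-D3(BJ)/def2-SVP in the gas phase, and a barrier is counted from the minimum at the reactant end of the path. For the step as a whole the computation yields a -7.4 kcal/mol reaction energy in electronic energy between the minima at the two ends of the path at ωB97M-V/def2-TZVP//B3LYP-D3(BJ)/def2-SVP in the gas phase. Getting over the four-atom ring costs a barrier of 61.8 kcal/mol in electronic energy above the minimum at the reactant end of the path at ωB97M-V/def2-TZVP//B3LYP-D3(BJ)/def2-SVP in the gas phase. The blind forecast of 78.0 kcal/mol for the barrier in electronic energy above the minimum at the reactant end of the path at ωB97M-V/def2-TZVP//B3LYP-D3(BJ)/def2-SVP in the gas phase came out 16.2 kcal/mol too high.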